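The propanoyl member is `CCC(=O)[C@@H:9]1[CH2:8][C:6](c2ccccc2)=[N:7]1>>CCC(=O)/[CH:9]=[N:7]/[C:6](c1ccccc1)=[CH2:8]`, and the trifluoromethoxy member is `FC(F)(F)O[C@H:9]1[CH2:8][C:6](c2ccccc2)=[N:7]1>>FC(F)(F)O/[CH:9]=[N:7]/[C:6](c1ccccc1)=[CH2:8]`. The two reactions drawn here belong to one class: read from left to right, each is a four-electron ring opening of a 1-azetine.

What stays the same in both reactions is the ring and the way it opens. Each reactant holds a four-membered ring of three carbons and one nitrogen, with a carbon-nitrogen double bond inside it. Around the ring, C6 carries a phenyl group and is double-bonded to N7, and N7 is single-bonded to C9. C9 is a stereocentre bearing one hydrogen and the varied group, and C8 is a methylene carbon that links C9 to C6. In both members, C8-C9 breaks. C8-C6 rises to a double bond, N7-C9 rises to a double bond, and C6-N7 drops to a single bond.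

The one group that is changed stands on C9, an atom of the breaking bond. The propanoyl member has a propanoyl group there, attached through its carbonyl carbon. The trifluoromethoxy member has a trifluoromethoxy group there, attached through its oxygen. In each product the ring is gone: an open-chain azadiene runs from the methylene end C8 through C6 and N7 to C9. The phenyl group remains on C6, and C9 keeps its hydrogen and the varied group.

One set of geometries, from the gas phase, serves both media; the zero of both barriers is the reactant at its lowest located minimum; a gap is called only where it is larger than 1.0 kcal/mol; the kind of energy and the level stay the same throughout: electronic energy, at B3LYP-D3(BJ)/def2-SVP. In the gas phase the calculation gives 32.1 kcal/mol for the propanoyl member and 27.1 kcal/mol for the trifluoromethoxy member; the gap is 5.0 kcal/mol, and the lower barrier is the trifluoromethoxy member's. The propanoyl member's barrier stands at 32.1 kcal/mol and the trifluoromethoxy member's at 27.9 kcal/mol in a conductor-like polarizable continuum model of toluene: the two lie 4.2 kcal/mol apart, and the trifluoromethoxy member has the lower barrier. Between the gas phase and the conductor-like model of toluene the two barriers move by 0.0 kcal/mol (the propanoyl member) and +0.8 kcal/mol (the trifluoromethoxy member); the gap, the trifluoromethoxy member's barrier less the propanoyl member's, goes from -5.0 kcal/mol to -4.2 kcal/mol: a move of 0.8 kcal/mol. For the 399 pairs counted in this class, which 336 reactions make up, barriers move by 0.2 kcal/mol in the median, gaps by 0.2 kcal/mol, each taken without its sign; in eight of ten pairs the gap moves by 0.5 kcal/mol at most; where the gap is called in the gas phase, in 266 pairs, the order holds in the conductor-like model of toluene in 256, turns in none and is too close to call in 10; this pair is among those counted. With a further pair of the class in view, the gap in the conductor-like model of toluene is usually found within 0.5 kcal/mol of the gap in the gas phase; the barriers themselves move no further in this class: 0.2 kcal/mol in the median against 0.2 kcal/mol; none of these numbers says how accurate the continuum model is. The gap of this pair moves by 0.8 kcal/mol, which lies beyond the 0.5 kcal/mol that covers eight cases of ten; the pair's order holds: the trifluoromethoxy member has the lower barrier in the gas phase and in the conductor-like model of toluene.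

How often such an estimate holds was counted on some computed cases of the class; for further cases it may hold less often.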